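`C/[N:9]=[CH:3]/[CH:4]=[C:2](/c1cc(F)cc(F)c1)[CH3:5]`

Look at the drawing before anything else. The nitrogen N9 carries a methyl group and is double-bonded to C3, which bears one hydrogen. C3 is joined to C4, and C4 is double-bonded to C2. On C2 sit a phenyl ring with two fluorines and the methyl carbon C5, which holds H5. As drawn, the reaction is `C/[N:9]=[CH:3]/[CH:4]=[C:2](/c1cc(F)cc(F)c1)[CH3:5]>>C[NH:9]/[CH:3]=[CH:4]\[C:2](c1cc(F)cc(F)c1)=[CH2:5]`. As drawn, from left to right, this step is a [1,5] sigmatropic shift of hydrogen from a methyl group, cis to the imine carbon and facing the lone pair of nitrogen, to the nitrogen of a 1-azadiene, giving a dienamine. The H5-N9 bond forms and the H5-C5 bond breaks. C5-C2 rises to a double bond and C4-C3 rises to a double bond. C2-C4 drops to a single bond and C3-N9 drops to a single bond.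

How hard should that be? The forecaster reasoned that bridging the two ends of the chain should be costly. It reasoned that the lone pair on nitrogen should make N9 a good acceptor for the hydrogen. It expected the difluorophenyl group on C2 to help the developing diene. The forecaster inferred a barrier below that of an all-carbon chain. For the energy of the product, the forecaster reasoned that trading a carbon-nitrogen double bond for a carbon-carbon double bond should be mildly uphill. It expected conjugation in the new diene to win part of that back. It thought that the terminal methylene should count against the product. The forecaster expected the product to lie slightly above the reactant.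

Now for the calculation. The setting, unless another is named: electronic energy, ωB97M-V/def2-TZVP//B3LYP-D3(BJ)/def2-SVP, the gas phase, with a barrier measured from the reactant at its lowest located minimum. The calculation gives the hydrogen's crossing a barrier of 31.0 kcal/mol at ωB97M-V/def2-TZVP//B3LYP-D3(BJ)/def2-SVP in the gas phase, in electronic energy, above the reactant at its lowest located minimum. The blind forecast of 34.0 kcal/mol for the barrier in electronic energy above the reactant at its lowest located minimum at ωB97M-V/def2-TZVP//B3LYP-D3(BJ)/def2-SVP in the gas phase was 3.0 kcal/mol too high.

Next come the same structures under other methods. With the saddle point and the minima on both sides kept as optimised at B3LYP-D3(BJ)/def2-SVP, the barrier in electronic energy above the reactant at its lowest located minimum in the gas phase comes to 26.9 kcal/mol at B3LYP-D3(BJ)/def2-SVP, 31.8 kcal/mol at B3LYP/6-31G(d), 30.2 kcal/mol at M06-2X/6-311+G(d,p), 30.5 kcal/mol at ωB97X-D/def2-TZVP and 31.0 kcal/mol at ωB97M-V/def2-TZVP. Set against the method used for the geometries, from B3LYP-D3(BJ)/def2-SVP to B3LYP/6-31G(d)//B3LYP-D3(BJ)/def2-SVP the barrier, counted from the reactant at its lowest located minimum, rises by 4.9 kcal/mol; both barriers are in electronic energy in the gas phase. Likewise, from B3LYP-D3(BJ)/def2-SVP to M06-2X/6-311+G(d,p)//B3LYP-D3(BJ)/def2-SVP the barrier, counted from the reactant at its lowest located minimum, rises by 3.3 kcal/mol; both barriers are in electronic energy in the gas phase. The third comparison runs the same way: from B3LYP-D3(BJ)/def2-SVP to ωB97X-D/def2-TZVP//B3LYP-D3(BJ)/def2-SVP the barrier, counted from the reactant at its lowest located minimum, rises by 3.6 kcal/mol; both barriers are in electronic energy in the gas phase.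

Solvent comes last, with the continuum models taken in turn. The barrier, counted from the reactant at its lowest located minimum, rises by 1.4 kcal/mol on the way from the gas phase into a conductor-like polarizable continuum model of acetonitrile, at B3LYP-D3(BJ)/def2-SVP, in electronic energy. Alongside it, the barrier, counted from the reactant at its lowest located minimum, rises by 1.3 kcal/mol on the way from the gas phase into the SMD (solvation model based on density) continuum model of acetonitrile, at B3LYP-D3(BJ)/def2-SVP, in electronic energy. The other solvent comes next: the barrier, counted from the reactant at its lowest located minimum, moves by 0.8 kcal/mol on the way from the gas phase into a conductor-like polarizable continuum model of toluene, at B3LYP-D3(BJ)/def2-SVP, in electronic energy: the two values count as about the same. Its second model gives this: the barrier, counted from the reactant at its lowest located minimum, moves by 0.3 kcal/mol on the way from the gas phase into the SMD (solvation model based on density) continuum model of toluene, at B3LYP-D3(BJ)/def2-SVP, in electronic energy: the two values count as about the same.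

That leaves the place where the step ends up. The path closes with a 3.5 kcal/mol reaction energy at ωB97M-V/def2-TZVP//B3LYP-D3(BJ)/def2-SVP in the gas phase, in electronic energy, between the minima at the two ends of the path. The geometry method gives a 3.9 kcal/mol reaction energy at B3LYP-D3(BJ)/def2-SVP in the gas phase, in electronic energy, between the minima at the two ends of the path. The two species show a 4.2 kcal/mol reaction energy at ωB97M-V/def2-TZVP//B3LYP-D3(BJ)/def2-SVP in the gas phase, in electronic energy, between the reactant and the product, each at its lowest located minimum. The blind forecast of 3.0 kcal/mol for the reaction energy in electronic energy between the reactant and the product, each at its lowest located minimum at ωB97M-V/def2-TZVP//B3LYP-D3(BJ)/def2-SVP in the gas phase was 1.2 kcal/mol too low, which counts as a hit.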